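`c1ccc(O/[CH:8]=[CH:7]/[O:6][CH2:3][C:5]#[CH:2])cc1>>c1ccc(O[C@@H:8]([CH:2]=[C:5]=[CH2:3])[CH:7]=[O:6])cc1`

`CCOC(=O)/[CH:8]=[CH:7]/[O:6][CH2:3][C:5]#[CH:2]>>CCOC(=O)[C@H:8]([CH:2]=[C:5]=[CH2:3])[CH:7]=[O:6]`

As drawn, from left to right, either reaction is a propargyl Claisen-type [3,3]-sigmatropic rearrangement to an allene.

In both reactions the same six atoms react, joined in the same chain: C2, the terminal alkyne carbon, is triple-bonded to C5; C5 carries the methylene carbon C3; C3 is bound to the ether oxygen O6; O6 is bound to C7; and C7 is double-bonded to C8. Each reactant is a propargyl vinyl ether, and at the transition state these six atoms form a ring. One new bond forms, C8-C2, and one bond breaks, O6-C3. The bonds between them are redrawn: C7-O6 rises to a double bond, C8-C7 drops to a single bond, C3-C5 rises to a double bond, and C5-C2 goes from a triple to a double bond. The one group that is changed sits on C8, an atom that gains a bond: the phenoxy member carries there a phenyl ring bound through oxygen, the ethoxycarbonyl member an ester group bound through its carbonyl carbon. Each product is an aldehyde, with C7 as its carbonyl carbon and O6 as its oxygen. C8 then bears the aldehyde group, the group of its member, and the allene chain of C2, C5 and C3, which ends in a terminal methylene.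

The barriers are given in electronic energy, all of them at B3LYP-D3(BJ)/def2-SVP; the zero of both barriers is the reactant at its lowest located minimum; gaps of 1.0 kcal/mol or less are left uncalled; no structure is optimised anew in the solvent model: the geometries are the gas-phase ones. In the gas phase, the phenoxy member has a barrier of 24.0 kcal/mol and the ethoxycarbonyl member one of 30.2 kcal/mol: the phenoxy member has the lower barrier, by 6.2 kcal/mol. In a conductor-like polarizable continuum model of acetonitrile the barrier is 24.8 kcal/mol for the phenoxy member and 30.6 kcal/mol for the ethoxycarbonyl member: the two lie 5.8 kcal/mol apart, and the phenoxy member has the lower barrier. Between the gas phase and the conductor-like model of acetonitrile the two barriers move by +0.8 kcal/mol (the phenoxy member) and +0.4 kcal/mol (the ethoxycarbonyl member); the gap, the ethoxycarbonyl member's barrier less the phenoxy member's, goes from +6.2 kcal/mol to +5.8 kcal/mol: a move of 0.4 kcal/mol. Taking the counted pairs of the class together, 79 pairs of 54 reactions, the median size of a barrier's move is 0.5 kcal/mol, that of a gap's move 0.4 kcal/mol; 0.7 kcal/mol or less is the move of eight gaps in ten; counted over the 64 pairs whose gap is called in the gas phase: the same order in the conductor-like model of acetonitrile in 62, the other order in none, too close to call in 2; this pair is one of those counted. If a further pair of this class is in question, the gap in the gas phase stands for the gap in the conductor-like model of acetonitrile, give or take 0.7 kcal/mol in eight cases of ten; a single barrier moves further, though by less than twice as much: 0.5 kcal/mol in the median against 0.4 kcal/mol; the 0.7 kcal/mol comes from the spread of the gaps' moves and says nothing of the error of the continuum model. The gap of this pair moves by 0.4 kcal/mol, which lies within the 0.7 kcal/mol that covers eight cases of ten; the phenoxy member has the lower barrier in the gas phase and in the conductor-like model of acetonitrile alike: the order holds.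

How often such an estimate holds was counted on some computed cases of the class; for further cases it may hold less often.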